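Put yourself beside a forecaster who sees only the drawn structures. The forecaster thought at once of a hydrogen that hops inside one molecule. Let me show you what was on the page. The reactant is `CC(=O)[C@H]1CN1`, a three-membered ring with one nitrogen, carrying an acetyl group on one of its carbons. With labels on the reacting atoms it is written `C[C:9]([C@@H]1N[CH2:5]1)=[O:8]`. The product is `C[C+:9]([C@@H]1N[CH-:5]1)[OH:8]`.

What has to happen? H5 sits on the ring carbon C5 and ends up on the carbonyl oxygen O8. C5-H5 breaks. O8-H5 forms. As drawn, C5 is left with a formal negative charge and C9 with a formal positive one. Count the atoms that take part: C5, the ring carbon that bears the acetyl group, C9, O8 and H5. That makes a ring of five atoms at the transition state. The three-membered ring stays closed on both sides of the arrow.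

How did the reasoning go from there? The forecaster judged the product to be very unfavourable. It reasoned that a negative carbon inside the small ring would get only weak help from the neighbouring nitrogen. It thought that the positive carbon would find relief only in its hydroxyl group. The forecaster argued that the saturated carbon between the two charged centres would keep them from sharing anything. The forecaster held that the hydrogen on the ring carbon should lack any useful acidity, so that nearly the whole cost of breaking its bond would have to be paid. It expected the oxygen to give back only a small part of that cost. The forecaster also pictured a bent approach of the hydrogen in the five-atom ring, which it thought would add to the price. A very costly climb was therefore expected.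

And the look of the saddle point? The forecaster reasoned that a step with such a costly product should have a transition state close to that product. It expected the bond to carbon to be stretched a good deal, and it expected the bond to oxygen to be almost made.

Now to the calculation, geometry to begin with. The path starts with C5-H5 measuring 1.10 Å at the reactant end of the path, and it finishes with O8-H5 measuring 0.97 Å at the product end of the path. Where is the hydrogen at the top? The calculation gives 1.28 Å for O8-H5 and 1.51 Å for C5-H5 at the transition state.

Lengths tell you where the atom is; how much bond is left is another question. A word on terms: bond orders are Wiberg bond orders in the IAO basis and charges are IAO charges, at B3LYP-D3(BJ)/def2-SVP. The saddle point shows C5-H5 with a bond order of 0.45 at the transition state and O8-H5 with a bond order of 0.44. On the pair, C5-H5 and O8-H5 are about equally far along at the transition state, and the two forming and breaking bonds have made 52% of their change in bond order on average at the transition state. The carbonyl group takes part as well: the calculation gives C9-O8 with a bond order of 1.36. Along the path the bonds change in one stage.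

What about the charges on the moving hydrogen? The calculation gives a charge of 0.15 e on H5 at the reactant end of the path and then a charge of 0.26 e on H5 at the transition state.

Now you need the energies, and a convention for them: unless something else is named, an energy here is an electronic energy at ωB97M-V/def2-TZVP on geometries from B3LYP-D3(BJ)/def2-SVP in the gas phase, and a barrier is counted from the minimum at the reactant end of the path. For the step as a whole the calculation gives a reaction energy of 70.6 kcal/mol in electronic energy between the minima at the two ends of the path at ωB97M-V/def2-TZVP//B3LYP-D3(BJ)/def2-SVP in the gas phase. How high is the top? The calculation gives a barrier of 100.9 kcal/mol in electronic energy above the minimum at the reactant end of the path at ωB97M-V/def2-TZVP//B3LYP-D3(BJ)/def2-SVP in the gas phase.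

That leaves the guesses, one at a time. On the bond that breaks: the blind forecast of 1.50 Å for C5-H5 at the transition state came out 0.01 Å too short, which counts as a hit. On the bond that forms: the forecast of 1.15 Å for O8-H5 came out 0.13 Å too short, which counts as a hit. On the place of the saddle point along the path: the blind forecast that the transition state would be late does not hold: the saddle point is central. On the height: the blind forecast of 75.0 kcal/mol for the barrier in electronic energy above the minimum at the reactant end of the path at ωB97M-V/def2-TZVP//B3LYP-D3(BJ)/def2-SVP in the gas phase came out 25.9 kcal/mol too low.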